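In `C/[N:7]=[C:9](\c1ccccc1)[O:3][c:1]1ccccc1>>C[N:7]([C:9](c1ccccc1)=[O:3])[c:1]1ccccc1`, C1-N7 has to be made and C1-O3 has to be broken. The step drawn here, read from left to right, is a Chapman rearrangement.

What is the molecule on the left? It is an imidate, neutral as drawn. Its central carbon, C9, carries a phenyl ring, a double bond to N7 and a single bond to O3. N7 carries a methyl group besides its double bond to C9. O3 is a bridge with two carbon neighbours: C9 on one side and C1 on the other. C1 is a ring carbon of another phenyl ring, and it bears no hydrogen.

What is the molecule on the right? It is an amide, also neutral, and an isomer of the imidate. C9 carries its phenyl ring, a double bond to O3 and a single bond to N7. O3 has C9 as its one neighbour. N7 has three carbon neighbours and no hydrogen: the methyl carbon, C9 and C1.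

What happens to the atoms between the two drawings? C1 passes from O3 to N7, and these two atoms are both bonded to C9. On the left the ring carbon C1 holds oxygen; on the right it holds nitrogen.

What becomes of the bonds around C9? O3-C9 rises to a double bond. C9-N7 drops to a single bond.

Both levels are run on one set of geometries, from B3LYP-D3(BJ)/def2-SVP; all energies are electronic energies in the gas phase; reaction energies are differences between the reactant and the product, each at its lowest located minimum. From M06-2X/def2-TZVP to ωB97M-V/def2-TZVP this step's reaction energy goes from -19.0 kcal/mol to -20.1 kcal/mol: the reaction energy shifts by -1.1 kcal/mol.

Among the 151 steps counted for this class, shifts run from -1.7 kcal/mol to -0.7 kcal/mol in eight cases of ten, with a median of -1.2 kcal/mol; among those counted, this step lies inside that span.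

On a further step of the class, take 1.2 kcal/mol off its reaction energy at M06-2X/def2-TZVP to estimate the one at ωB97M-V/def2-TZVP, with a margin of 0.5 kcal/mol, that span's farthest reach from its median; the margin tells how well the one level can stand in for the other in this class, not how accurate either is. On this step: -19.0 kcal/mol less 1.2 kcal/mol gives -20.2 kcal/mol, where ωB97M-V/def2-TZVP gives -20.1 kcal/mol; the difference, 0.1 kcal/mol, is inside the margin.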